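`CC(=O)[CH:8]=[N+:2]=[N-:6].Fc1ccccc1C[C:4]#[CH:3]`

One group differs between these two reactions, and you will find it on C8. In the first member C8 carries an acetyl group, in the second a methoxycarbonyl group. Here is the acetyl reaction as drawn: `CC(=O)[CH:8]=[N+:2]=[N-:6].Fc1ccccc1C[C:4]#[CH:3]>>CC(=O)[C@H:8]1[N:2]=[N:6][CH:3]=[C:4]1Cc1ccccc1F`. The matching partner in the second member is `COC(=O)C=[N+]=[N-]`, and the other partner, `C#CCc1ccccc1F`, is the same in both.

Where does the changed group sit relative to the reacting atoms? Right on one of them. C8-C4 forms, N6-C3 forms in the same step, and a ring of five atoms closes. You can count N6 two bonds away from C8, with N2 between them.

So you have two questions. What does the swap do to the barrier, and what does it do at the transition state?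

Take the barrier. For all the energies here, unless something else is named, barriers are counted from the complex of the two partners and given in electronic energy, in the gas phase, at ωB97M-V/def2-TZVP//B3LYP-D3(BJ)/def2-SVP. Now for the swap itself: from the acetyl member to the methoxycarbonyl member the barrier in electronic energy above the complex of the two partners at ωB97M-V/def2-TZVP//B3LYP-D3(BJ)/def2-SVP in the gas phase goes up by 1.5 kcal/mol, from 24.5 kcal/mol to 26.0 kcal/mol.

Next, go to the transition state of each member. In both, the reacting atoms form a ring of five atoms, and both are s-trans: the carbonyl oxygen of the group on C8 lies on the side of its bond to C8 away from the double bond C8-N2.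

How do you read the progress of the bonds? Here, the charges are IAO charges and the bond orders are of Wiberg's kind, in the IAO basis, at B3LYP-D3(BJ)/def2-SVP. Start with the bond on the atom that carries the change, C8-C4, and then take N6-C3. Which has come further in the acetyl member? N6-C3 and C8-C4 are about equally far along at the transition state of the acetyl member. And where on the path does the saddle point lie? The transition state is early in both members. Setting the two members side by side, the two members are about the same in the mean share of their change in bond order that the two forming bonds have made, the charge on C8, the charge on N6, the charge on C4, the charge on C3 and the synchronicity, all at the transition state.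

Where does the step end? The acetyl member closes to `CC(=O)[C@H]1N=NC=C1Cc1ccccc1F`, and the methoxycarbonyl member closes to `COC(=O)[C@H]1N=NC=C1Cc1ccccc1F`. How do those two ends compare? The reaction energy in electronic energy between the minima at the two ends of the path at ωB97M-V/def2-TZVP//B3LYP-D3(BJ)/def2-SVP in the gas phase for the methoxycarbonyl member, -41.9 kcal/mol, is higher than that for the acetyl member, -44.1 kcal/mol.

Last, look at the barriers once more and judge the effect for yourself. The calculation gives the acetyl member a barrier for the acetyl member of 21.8 kcal/mol in electronic energy above the complex of the two partners at B3LYP-D3(BJ)/def2-SVP in the gas phase, and it gives the methoxycarbonyl member a barrier for the methoxycarbonyl member of 23.9 kcal/mol in electronic energy above the complex of the two partners at B3LYP-D3(BJ)/def2-SVP in the gas phase.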